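`CN(C)c1ccc([C:9]#[C:2][CH2:4][O:1][CH:8]=[CH2:3])cc1`

I start with the ring of reacting atoms at the saddle point: six atoms, C3, C8, O1, C4, C2 and C9. Now the reaction as drawn: `CN(C)c1ccc([C:9]#[C:2][CH2:4][O:1][CH:8]=[CH2:3])cc1>>CN(C)c1ccc([C:9]([CH2:3][CH:8]=[O:1])=[C:2]=[CH2:4])cc1`. I read the left side. O1 holds C8 and C4. C8 is double-bonded to C3. C4 is joined to C2, and C2 is triple-bonded to C9. C9 carries the aryl ring with its dimethylamino group. Now I compare the right side. C3-C9 forms. O1-C4 breaks. C8-O1 rises to a double bond. C4-C2 rises to a double bond. C3-C8 drops to a single bond. C2-C9 is drawn triple on the left and double on the right.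

As drawn, from left to right, this step is a propargyl Claisen-type [3,3]-sigmatropic rearrangement to an allene.

The saddle point and the minima on both sides were optimised at B3LYP-D3(BJ)/def2-SVP. Every other level is a single point on those geometries. What does each of those levels do to the barrier? How high is the barrier at each one? What reaction energy goes with each? I fix my counting now: unless something else is named, barriers are counted from the reactant at its lowest located minimum and given in electronic energy, in the gas phase, at B3LYP-D3(BJ)/def2-SVP.

I begin with the dispersion term. At B3LYP-D3(BJ)/def2-SVP, in electronic energy, the D3(BJ) dispersion term lowers the barrier, counted from the reactant at its lowest located minimum, by 4.1 kcal/mol. Next I keep the basis set and change the functional. With B3LYP-D3(BJ)/def2-SVP as the reference, ωB97X-D/def2-SVP//B3LYP-D3(BJ)/def2-SVP gives a barrier, counted from the reactant at its lowest located minimum, that is 7.1 kcal/mol higher, in electronic energy in the gas phase. I keep that functional and change the basis set. With B3LYP-D3(BJ)/def2-SVP as the reference, ωB97X-D/6-311+G(d,p)//B3LYP-D3(BJ)/def2-SVP gives a barrier, counted from the reactant at its lowest located minimum, that is 4.4 kcal/mol higher, in electronic energy in the gas phase. Two levels remain, and I take them one at a time. With B3LYP-D3(BJ)/def2-SVP as the reference, M06-2X/def2-TZVP//B3LYP-D3(BJ)/def2-SVP gives a barrier, counted from the reactant at its lowest located minimum, that is 7.1 kcal/mol higher, in electronic energy in the gas phase. With B3LYP-D3(BJ)/def2-SVP as the reference, PBE0-D3(BJ)/def2-TZVP//B3LYP-D3(BJ)/def2-SVP gives a barrier, counted from the reactant at its lowest located minimum, that is 1.3 kcal/mol higher, in electronic energy in the gas phase.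

Now the barriers themselves, in the same order. My reference is a barrier of 29.2 kcal/mol at B3LYP-D3(BJ)/def2-SVP in the gas phase, in electronic energy, above the reactant at its lowest located minimum. The dispersion-free level gives a barrier of 33.3 kcal/mol at B3LYP/def2-SVP//B3LYP-D3(BJ)/def2-SVP in the gas phase, in electronic energy, above the reactant at its lowest located minimum. I write down a barrier of 36.3 kcal/mol at ωB97X-D/def2-SVP//B3LYP-D3(BJ)/def2-SVP in the gas phase, in electronic energy, above the reactant at its lowest located minimum. Its companion with the other basis set gives a barrier of 33.6 kcal/mol at ωB97X-D/6-311+G(d,p)//B3LYP-D3(BJ)/def2-SVP in the gas phase, in electronic energy, above the reactant at its lowest located minimum. The calculation then has a barrier of 36.3 kcal/mol at M06-2X/def2-TZVP//B3LYP-D3(BJ)/def2-SVP in the gas phase, in electronic energy, above the reactant at its lowest located minimum. Last on my page stands a barrier of 30.5 kcal/mol at PBE0-D3(BJ)/def2-TZVP//B3LYP-D3(BJ)/def2-SVP in the gas phase, in electronic energy, above the reactant at its lowest located minimum.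

I turn to the far end of the path, and I keep the order. I begin with a reaction energy of -20.5 kcal/mol at B3LYP-D3(BJ)/def2-SVP in the gas phase, in electronic energy, between the reactant and the product, each at its lowest located minimum. Next I note a reaction energy of -17.0 kcal/mol at B3LYP/def2-SVP//B3LYP-D3(BJ)/def2-SVP in the gas phase, in electronic energy, between the reactant and the product, each at its lowest located minimum. Then comes a reaction energy of -21.0 kcal/mol at ωB97X-D/def2-SVP//B3LYP-D3(BJ)/def2-SVP in the gas phase, in electronic energy, between the reactant and the product, each at its lowest located minimum. After it I have a reaction energy of -21.4 kcal/mol at ωB97X-D/6-311+G(d,p)//B3LYP-D3(BJ)/def2-SVP in the gas phase, in electronic energy, between the reactant and the product, each at its lowest located minimum. I add a reaction energy of -16.3 kcal/mol at M06-2X/def2-TZVP//B3LYP-D3(BJ)/def2-SVP in the gas phase, in electronic energy, between the reactant and the product, each at its lowest located minimum. I close the page with a reaction energy of -20.4 kcal/mol at PBE0-D3(BJ)/def2-TZVP//B3LYP-D3(BJ)/def2-SVP in the gas phase, in electronic energy, between the reactant and the product, each at its lowest located minimum.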